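Student: In this epoxidation, which has come furthest at the transition state, the oxygen-oxygen bond of the peracid or one of the other bonds that form or break?

Tutor: Start from the drawing. `CS[C:3](C)=[CH2:1].C[C:6](=[O:5])[O:4][OH:8]>>CS[C@:3]1(C)[CH2:1][O:8]1.C[C:6]([OH:5])=[O:4]` An alkene bearing a methyl group and a methylthio group meets peracetic acid; the products are an epoxide and acetic acid. C1-O8, C3-O8 and H8-O5 form, while O8-H8 and O8-O4 break. For the two outer places of the path, at either end of the path the molecules lie side by side in one complex.

The Wiberg bond orders (IAO basis, at B3LYP-D3(BJ)/def2-SVP) of the bonds that change, each at the reactant end of the path, at the transition state and at the product end: C1-O8 0.00, 0.35, 0.91; C3-O8 0.00, 0.11, 0.89; H8-O5 0.06, 0.12, 0.73; O8-H8 0.78, 0.75, 0.12; O8-O4 0.97, 0.52, 0.00; O4-C6 1.09, 1.32, 1.74; C1-C3 1.86, 1.51, 0.98; C6-O5 1.74, 1.58, 1.14.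

The peroxide link joins the hydroxyl oxygen O8 to the acyl-bound oxygen O4, and among the bonds that form or break the one furthest along at the transition state is O8-O4, which breaks, at 46% of its change in bond order; the one least far along is O8-H8, which breaks, at 5%. The hydrogen H8 of that O8-H8 bond is drawn on the hydroxyl oxygen of acetic acid on the product side. A synchronicity of 1 would mean that the bonds that form or break (C1-O8, C3-O8, H8-O5, O8-H8 and O8-O4) have all gone through the same share of their change in bond order at the transition state; it is 0.55, and the bonds that only change their order are not counted in it.

In e, and once more in the order reactant end of the path, transition state, product end, the named atoms bear these IAO charges, at B3LYP-D3(BJ)/def2-SVP: C1 -0.35, -0.24, -0.07; C3 -0.07, -0.03, 0.13; O8 -0.33, -0.39, -0.40; H8 0.35, 0.34, 0.34; O4 -0.16, -0.32, -0.49; C6 0.52, 0.52, 0.53; O5 -0.45, -0.53, -0.48.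

O4 is the oxygen between the peroxide link and the acyl carbon, drawn as a carbonyl oxygen in acetic acid, and on the way to the transition state O4 has become more negative by 0.16 e: the largest such shift among the named atoms. C1 is the methylene end of the alkene, next to the carbon that holds the methyl and methylthio groups, and on the way to the transition state C1 has become more positive by 0.11 e: the largest such shift among the named atoms.

Reactant end of the path, transition state, product end: in that order, the sum of the Wiberg orders of the changing bonds that end at one atom: O4 (O8-O4 and O4-C6): 2.06, 1.84, 1.74, the transition state's neither the lowest nor the highest of the three by as much as 0.10; C1 (C1-O8 and C1-C3): 1.86, 1.86, 1.89, all three within 0.10 of each other.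

For the transfer of O8 onto the alkene the calculation gives a barrier in electronic energy above the separated molecules at ωB97M-V/def2-TZVP//B3LYP-D3(BJ)/def2-SVP in the gas phase that comes to 20.6 kcal/mol.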